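`C/[C:8](N)=[C:7](/C)C[CH:1]=O`

Which bonds have to be made and broken among C1, C7, C8 and H1 in `C/[C:8](N)=[C:7](/C)C[CH:1]=O>>C[CH:8](N)[C:7]1(C)C[C:1]1=O`?

A class here gathers steps in which the same bonds change; in this step a carbon-carbon bond forms, a carbon-hydrogen bond forms, a carbon-hydrogen bond breaks and a carbon-carbon double bond becomes a single bond; its fellow members are steps that start from one molecule, from a public data set, recomputed here. Of a structure only the changing bonds, and which of them have an atom in common, decide on membership; 9 non-hydrogen atoms is the largest member's size.

What is the starting molecule? It is an open chain with an aldehyde at one end. The aldehyde carbon C1 carries the oxygen by a double bond and also carries H1. A methylene group joins C1 to C7. C7 carries a methyl group and is double-bonded to C8, and C8 carries a methyl group and an amino group.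

Which named atoms do the changes join? C1-H1 breaks and C8-H1 forms, and H1 is the atom these two bonds have in common. C7-C1 forms between the aldehyde carbon and the carbon that bears the methylene group. C8-C7 drops to a single bond.

What do the reacting atoms make at the saddle point? There C1, H1, C8 and C7 form a ring of four atoms.

What is new in the product? C7-C1 closes a three-membered ring of C1, C7 and the methylene carbon, and the product is a cyclopropanone with C1 as its ketone carbon. C7 now bears two ring bonds, its methyl group and C8. C8 now bears the former H1 beside its methyl and amino groups.

In this class one molecule passes through the saddle point; its barriers here are measured from the minimum at the reactant end of the path, at B3LYP-D3(BJ)/def2-SVP, gas phase, on that level's own geometries and harmonic frequencies. At absolute zero the vibrations still hold energy, the zero-point energy; its change up to the saddle point corrects the electronic barrier. In electronic energy the barrier is 67.3 kcal/mol, with zero-point energy 64.7 kcal/mol: this step's correction comes to -2.6 kcal/mol. 53 steps of the class are counted: their median correction is -3.5 kcal/mol, and four of five run from -4.1 kcal/mol to -2.7 kcal/mol; this step's correction lies over that range. A margin of 0.8 kcal/mol around the electronic barrier less 3.5 kcal/mol took in at least four in five of these steps: keep it for a further step. For this step the median correction gives 63.8 kcal/mol, the computed barrier 64.7 kcal/mol: a gap of 0.9 kcal/mol, outside the margin.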